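Let us begin with what we can read off `[CH2:7]=[CH:1]C(=[OH+])/[CH:8]=[CH:4]/Cl` as drawn. The central carbon carries the protonated oxygen, and two arms leave it. One arm runs through C1 to the methylene end C7, which bears only hydrogens. The other runs through C8 to C4, which bears the chlorine. The new bond C7-C4 joins the ends of these two arms. C7-C1 drops to a single bond, and so do C8-C4 and the carbon-oxygen bond, while the bond from the central carbon to C8 rises to a double bond. The product `OC1=[CH:8][C@@H:4](Cl)[CH2:7][CH+:1]1` has a five-membered ring, with the chlorine still on C4 and the hydroxy group still on the carbon between C1 and C8.

What should this closure cost? The forecaster reasoned that the main cost would come from twisting the two vinyl arms out of conjugation with the cationic centre. It thought the hydroxy group would stabilise both ends of the step and largely cancel, which is probably mistaken, since in the product the group sits on the middle carbon of an allyl cation and stabilises the charge much less. The forecaster argued that the chlorine would donate a lone pair into the starting cation and lose that donation once C4 became tetrahedral. It concluded that the chlorine would raise the barrier and trim the energy released. Exchanging two pi bonds for a sigma bond and a cyclic allyl cation was still expected to release energy.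

Before we write any energy on the board, we fix the convention: the level is ωB97M-V/def2-TZVP//B3LYP-D3(BJ)/def2-SVP in the gas phase and the energies are given in electronic energy, unless something else is named; a barrier is counted from the reactant at its lowest located minimum. For the climb from `C=CC(=[OH+])/C=C/Cl`, the calculation finds a 22.2 kcal/mol barrier in electronic energy above the reactant at its lowest located minimum at ωB97M-V/def2-TZVP//B3LYP-D3(BJ)/def2-SVP in the gas phase. The blind forecast of 17.0 kcal/mol for the barrier in electronic energy above the reactant at its lowest located minimum at ωB97M-V/def2-TZVP//B3LYP-D3(BJ)/def2-SVP in the gas phase lies 5.2 kcal/mol under the calculated value. Between the two ends of the step we have a 6.6 kcal/mol reaction energy in electronic energy between the separate, relaxed molecules of the two sides at ωB97M-V/def2-TZVP//B3LYP-D3(BJ)/def2-SVP in the gas phase. The blind forecast of -6.0 kcal/mol for the reaction energy in electronic energy between the separate, relaxed molecules of the two sides at ωB97M-V/def2-TZVP//B3LYP-D3(BJ)/def2-SVP in the gas phase lies 12.6 kcal/mol under the calculated value.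

Now let us ask where the count starts. Taken from the start of the path itself, the same saddle point carries a 20.0 kcal/mol barrier in electronic energy above the minimum at the reactant end of the path at ωB97M-V/def2-TZVP//B3LYP-D3(BJ)/def2-SVP in the gas phase.

Then we turn to the level of theory. Keeping the structures of the saddle point and of the minima on both sides as B3LYP-D3(BJ)/def2-SVP gave them, the barrier in electronic energy above the reactant at its lowest located minimum in the gas phase is 24.8 kcal/mol at B3LYP-D3(BJ)/def2-SVP, 23.2 kcal/mol at M06-2X/def2-TZVP, 20.5 kcal/mol at PBE0-D3(BJ)/def2-TZVP, 22.4 kcal/mol at ωB97X-D/6-311+G(d,p) and 22.2 kcal/mol at ωB97M-V/def2-TZVP. Taking the geometry's own level as our reference, in electronic energy in the gas phase, the change from B3LYP-D3(BJ)/def2-SVP to M06-2X/def2-TZVP//B3LYP-D3(BJ)/def2-SVP lowers the barrier, counted from the reactant at its lowest located minimum, by 1.5 kcal/mol. Next on the board, in electronic energy in the gas phase, the change from B3LYP-D3(BJ)/def2-SVP to PBE0-D3(BJ)/def2-TZVP//B3LYP-D3(BJ)/def2-SVP lowers the barrier, counted from the reactant at its lowest located minimum, by 4.2 kcal/mol. And for our remaining comparison, in electronic energy in the gas phase, the change from B3LYP-D3(BJ)/def2-SVP to ωB97X-D/6-311+G(d,p)//B3LYP-D3(BJ)/def2-SVP lowers the barrier, counted from the reactant at its lowest located minimum, by 2.3 kcal/mol.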